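Note to self: one saddle point, several barriers. Structures as drawn: `C[Si](C)(C)[N:3]=[N+:1]=[N-:5].CCOC[C:2]#[CH:6]>>CCOC[c:2]1[n:3]([Si](C)(C)C)[n:1][n:5][cH:6]1`. N3 is the azide nitrogen bonded to silicon, and the silicon bears three methyl groups. N1 is the central azide nitrogen, formally positive, and N5 is the terminal one, formally negative and carrying no substituent. On the alkyne, C2 is the internal carbon, carrying the methylene of the ethoxymethyl group, and C6 is the terminal carbon with its hydrogen. N3-C2 and N5-C6 form, and no bond is drawn as breaking. The product ring holds five atoms: N3, N1, N5, C6 and C2. The silyl-bearing nitrogen ends up joined to the substituted carbon.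

The step drawn here, read from left to right, is a 1,3-dipolar cycloaddition of an azide to an alkyne.

The forecaster reasoned that the silyl group on N3 would push the barrier up relative to an alkyl azide. It thought the ethoxymethyl group on C2 should do little to the alkyne either way. The forecaster argued that joining the two substituted ends should add a little more to the barrier. One would expect a barrier slightly above that of the parent reaction. For the energy of the whole step, the forecaster reasoned that exchanging pi bonds for sigma bonds should release energy, and that the new ring should add further stabilization. It expected the silyl group to take a little of that back in the product.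

Now the height of the climb. What follows is electronic energy at ωB97M-V/def2-TZVP on geometries from B3LYP-D3(BJ)/def2-SVP in the gas phase, with each barrier counted from the separated molecules, wherever nothing else is named. The calculation finds a 20.3 kcal/mol barrier in electronic energy above the separated molecules at ωB97M-V/def2-TZVP//B3LYP-D3(BJ)/def2-SVP in the gas phase. The blind forecast of 25.0 kcal/mol for the barrier in electronic energy above the separated molecules at ωB97M-V/def2-TZVP//B3LYP-D3(BJ)/def2-SVP in the gas phase proved 4.7 kcal/mol too high.

Then the kinds of energy, one at a time. Zero-point energy is the vibrational energy that a molecule keeps even in its lowest vibrational state. Once that term is counted, the step has a 21.5 kcal/mol barrier in electronic energy with zero-point energy above the separated molecules at ωB97M-V/def2-TZVP//B3LYP-D3(BJ)/def2-SVP in the gas phase. Enthalpy is the next kind, and here the climb comes out as a 20.8 kcal/mol barrier in enthalpy above the separated molecules at ωB97M-V/def2-TZVP//B3LYP-D3(BJ)/def2-SVP in the gas phase. Free energy follows, with a 35.7 kcal/mol barrier in free energy (harmonic, 1 atm) above the separated molecules at ωB97M-V/def2-TZVP//B3LYP-D3(BJ)/def2-SVP in the gas phase in the harmonic treatment. Treating the low modes after Grimme gives a 36.0 kcal/mol barrier in free energy (low modes after Grimme, 1 atm) above the separated molecules at ωB97M-V/def2-TZVP//B3LYP-D3(BJ)/def2-SVP in the gas phase. The other standard state comes next, where the harmonic treatment gives a 33.8 kcal/mol barrier in free energy (harmonic, 1 M) above the separated molecules at ωB97M-V/def2-TZVP//B3LYP-D3(BJ)/def2-SVP in the gas phase. The same standard state with the Grimme treatment gives a 34.1 kcal/mol barrier in free energy (low modes after Grimme, 1 M) above the separated molecules at ωB97M-V/def2-TZVP//B3LYP-D3(BJ)/def2-SVP in the gas phase.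

Now keep the geometries fixed and change only the level. The barrier in electronic energy above the separated molecules in the gas phase, always with the saddle point and the minima on both sides as optimised at B3LYP-D3(BJ)/def2-SVP, comes to 12.7 kcal/mol at B3LYP-D3(BJ)/def2-SVP, 11.9 kcal/mol at B3LYP-D3(BJ)/6-31G(d), 18.9 kcal/mol at B3LYP-D3(BJ)/def2-TZVP, 19.5 kcal/mol at ωB97X-D/6-311+G(d,p) and 20.3 kcal/mol at ωB97M-V/def2-TZVP. Taking the shifts one by one, going from B3LYP-D3(BJ)/def2-SVP to B3LYP-D3(BJ)/6-31G(d)//B3LYP-D3(BJ)/def2-SVP, in electronic energy in the gas phase, moves the barrier, counted from the separated molecules, by 0.8 kcal/mol: the two values count as about the same. Next, going from B3LYP-D3(BJ)/def2-SVP to B3LYP-D3(BJ)/def2-TZVP//B3LYP-D3(BJ)/def2-SVP, in electronic energy in the gas phase, raises the barrier, counted from the separated molecules, by 6.2 kcal/mol. Third of the three, going from B3LYP-D3(BJ)/def2-SVP to ωB97X-D/6-311+G(d,p)//B3LYP-D3(BJ)/def2-SVP, in electronic energy in the gas phase, raises the barrier, counted from the separated molecules, by 6.8 kcal/mol.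

That leaves where the step leads. The step has a reaction energy of -62.2 kcal/mol in electronic energy between the minima at the two ends of the path at B3LYP-D3(BJ)/def2-SVP in the gas phase. It also shows a reaction energy of -64.1 kcal/mol in electronic energy between the minima at the two ends of the path at ωB97M-V/def2-TZVP//B3LYP-D3(BJ)/def2-SVP in the gas phase. The two sides have a reaction energy of -70.2 kcal/mol in electronic energy between the separate, relaxed molecules of the two sides at ωB97M-V/def2-TZVP//B3LYP-D3(BJ)/def2-SVP in the gas phase. The blind forecast of -60.0 kcal/mol for the reaction energy in electronic energy between the separate, relaxed molecules of the two sides at ωB97M-V/def2-TZVP//B3LYP-D3(BJ)/def2-SVP in the gas phase proved 10.2 kcal/mol too high.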